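Problem as set. The reaction is `C=[C:8]1[C@:9](N)(O)[C:7]12C[CH2:3]2>>C=[C:8]1/[C:7](=[C:9](\N)O)C[CH2:3]1`, one molecule on each side. How high is the barrier, and what is the reaction energy? The convention for the answer: the level is B3LYP-D3/TZVP in the gas phase and the energies are given in electronic energy, unless something else is named; a barrier is counted from the reactant as the data set optimised it on its own. The RGD1 data set gives the energies, at B3LYP-D3/TZVP; ours, on the set's geometries, are the bond orders and charges, at B3LYP-D3(BJ)/def2-SVP; the set assigned the saddle point to this reaction with a trained classifier, and it reports no path followed from it at a DFT level. The data set lists this step in the opposite direction: the side told here as the reactant is the one that it lists as the product, and the barrier told here is counted from the data set's own energies of the saddle point and of that side.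

Solution, from the drawings. The reactant `C=[C:8]1[C:7]2(C[CH2:3]2)[C@@:9]1(N)O` has two three-membered rings that share one atom, C7. One ring is made of C7, C8 and C9. C8 carries a methylene group outside the ring, and C9 carries the amino and the hydroxy group. The other ring holds C7, C3 and one further methylene carbon. The product `C=[C:8]1[CH2:3]C/[C:7]1=[C:9](/N)O` has a single four-membered ring that contains C8, C7, that same methylene carbon and C3. C9, with its two heteroatom groups, now sits outside the ring.

Which bonds change? Comparing the two drawings: C3-C7 breaks, C9-C8 breaks, C3-C8 forms, and C9-C7 rises to a double bond. The four reacting atoms C3, C7, C9 and C8 form a ring of four atoms at the transition state. In effect C3 changes its partner from C7 to C8, and C9 gives up C8 while keeping C7.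

What kind of transition state, and how high? Here is the estimate made from the structures alone. The forecaster reasoned that C3-C7 would stretch first and that C3 would then reach toward C8. It expected C3-C8 to be still long at the saddle point. The forecaster thought that C9-C8 would begin to let go only once C3 was approaching C8, so it should be stretched only in part. For the barrier, the forecaster argued that the amino and hydroxy groups on C9 would help the developing double bond, but that breaking a ring carbon-carbon bond with little compensating bonding should still cost a great deal.

Now the geometry. The calculation gives, at the saddle point, 1.82 Å for C3-C7 and 1.50 Å for C9-C8 and 1.87 Å for C3-C8 at the transition state. On the bond that opens the ring at C9: the forecast of 1.85 Å for C9-C8 was 0.35 Å too long. On the new bond: the forecast of 2.25 Å for C3-C8 was 0.38 Å too long.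

For the question of how far each bond has come I need a definition: by bond order is meant the Wiberg bond order in the IAO basis, by charge the IAO charge, at B3LYP-D3(BJ)/def2-SVP on the data set's geometries. The calculation gives a bond order of 0.44 for C3-C7 at the transition state and a bond order of 0.48 for C3-C8. On the shift of C3 between its two partners: at the transition state, C3-C8 and C3-C7 are about equally far along. The other breaking bond shows a bond order of 0.89 for C9-C8 at the transition state, and C9-C8 has made 18% of its change in bond order. Its neighbour shows a bond order of 0.98 for C9-C7. Set against the C3 shift: at the transition state, C3-C7 is further along than C9-C8. Over the whole set, on average the three forming and breaking bonds stand at 36% of their change in bond order at the transition state, and the saddle point is early.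

A note on charges, for later. The calculation puts 0.30 e on C9 at the transition state, next to -0.16 e on C7.

Now the energies. The calculation gives a barrier in electronic energy at B3LYP-D3/TZVP in the gas phase (above the reactant as the data set optimised it on its own) that comes to 53.6 kcal/mol. On the height: the blind forecast of 47.0 kcal/mol for the barrier in electronic energy at B3LYP-D3/TZVP in the gas phase (above the reactant as the data set optimised it on its own) was 6.6 kcal/mol too low. Between the two sides the calculation finds a -36.0 kcal/mol reaction energy in electronic energy at B3LYP-D3/TZVP in the gas phase (between the molecules of the two sides, each as the data set optimised it on its own). For the way back it gives a reverse barrier in electronic energy at B3LYP-D3/TZVP in the gas phase (above the product as the data set optimised it on its own) that comes to 89.6 kcal/mol.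

The answer: a barrier of 53.6 kcal/mol in electronic energy at B3LYP-D3/TZVP in the gas phase (above the reactant as the data set optimised it on its own); a reaction energy of -36.0 kcal/mol in electronic energy at B3LYP-D3/TZVP in the gas phase (between the molecules of the two sides, each as the data set optimised it on its own).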